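`Cc1ccc(-[n:4]2[n:8][n:1][c:5](-c3ccccc3)[n:6]2)cc1`

Look first at which bonds have to go. Two bonds break in this step, C5-N1 and N4-N8, and no new bond forms between the reacting atoms. What are you starting from? The reactant `Cc1ccc(-[n:4]2[n:8][n:1][c:5](-c3ccccc3)[n:6]2)cc1` is a five-membered ring of four nitrogens and one carbon, with the tolyl group on N4 and the phenyl group on C5. Cut those two ring bonds and the pair N8 and N1 leaves as `[N:8]#[N:1]`, where N8-N1 is drawn as a triple bond. What stays behind is the open chain `Cc1ccc([N-:4][N+:6]#[C:5]c2ccccc2)cc1`, with C5-N6 drawn as a triple bond, a negative charge on N4 and a positive charge on N6.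

Where was the geometry found? The saddle point and the minima on both sides were optimised at B3LYP-D3(BJ)/def2-SVP, and each of the other levels is a single point on those geometries. That leaves you two open questions. How high is the barrier at each level? And how far does each number lie from the one at the geometry's own level?

What follows is electronic energy at B3LYP-D3(BJ)/def2-SVP in the gas phase wherever nothing else is named, with each barrier counted from the reactant at its lowest located minimum. The calculation puts the saddle point at a 39.0 kcal/mol barrier in electronic energy above the reactant at its lowest located minimum at B3LYP-D3(BJ)/def2-SVP in the gas phase. Now take the single points, one level after another. The first of them brings a 39.0 kcal/mol barrier in electronic energy above the reactant at its lowest located minimum at B3LYP/def2-SVP//B3LYP-D3(BJ)/def2-SVP in the gas phase. The second comes to a 47.8 kcal/mol barrier in electronic energy above the reactant at its lowest located minimum at PBE0-D3(BJ)/def2-SVP//B3LYP-D3(BJ)/def2-SVP in the gas phase. Then you meet a 46.0 kcal/mol barrier in electronic energy above the reactant at its lowest located minimum at M06-2X/def2-TZVP//B3LYP-D3(BJ)/def2-SVP in the gas phase. The last of the series gives a 47.7 kcal/mol barrier in electronic energy above the reactant at its lowest located minimum at ωB97M-V/def2-TZVP//B3LYP-D3(BJ)/def2-SVP in the gas phase.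

Now the reaction energies, in the same order. You start from a reaction energy of 22.2 kcal/mol in electronic energy between the separate, relaxed molecules of the two sides at B3LYP-D3(BJ)/def2-SVP in the gas phase. Next stands a reaction energy of 17.9 kcal/mol in electronic energy between the separate, relaxed molecules of the two sides at B3LYP/def2-SVP//B3LYP-D3(BJ)/def2-SVP in the gas phase. The third entry is a reaction energy of 31.7 kcal/mol in electronic energy between the separate, relaxed molecules of the two sides at PBE0-D3(BJ)/def2-SVP//B3LYP-D3(BJ)/def2-SVP in the gas phase. Then comes a reaction energy of 18.4 kcal/mol in electronic energy between the separate, relaxed molecules of the two sides at M06-2X/def2-TZVP//B3LYP-D3(BJ)/def2-SVP in the gas phase. The series closes with a reaction energy of 23.9 kcal/mol in electronic energy between the separate, relaxed molecules of the two sides at ωB97M-V/def2-TZVP//B3LYP-D3(BJ)/def2-SVP in the gas phase.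

So back to the second question: what separates each barrier from the one at the geometry's own level? Go through the levels once again. Set against B3LYP-D3(BJ)/def2-SVP, B3LYP/def2-SVP//B3LYP-D3(BJ)/def2-SVP moves the barrier, counted from the reactant at its lowest located minimum, by 0.0 kcal/mol, which counts as about the same, both in electronic energy in the gas phase. Next, set against B3LYP-D3(BJ)/def2-SVP, PBE0-D3(BJ)/def2-SVP//B3LYP-D3(BJ)/def2-SVP raises the barrier, counted from the reactant at its lowest located minimum, by 8.7 kcal/mol, both in electronic energy in the gas phase. Then, set against B3LYP-D3(BJ)/def2-SVP, M06-2X/def2-TZVP//B3LYP-D3(BJ)/def2-SVP raises the barrier, counted from the reactant at its lowest located minimum, by 6.9 kcal/mol, both in electronic energy in the gas phase. Finally, set against B3LYP-D3(BJ)/def2-SVP, ωB97M-V/def2-TZVP//B3LYP-D3(BJ)/def2-SVP raises the barrier, counted from the reactant at its lowest located minimum, by 8.7 kcal/mol, both in electronic energy in the gas phase.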